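Look at the reactant `[CH2:6]=[C:4](OC)[O:1][CH2:3][C:7](=[CH2:8])C(F)(F)F` with me and see what sits on the reacting atoms. C4 carries a methoxy group, a terminal methylene C6 and the oxygen O1. O1 is joined to the methylene C3, and C3 to C7. C7 bears a trifluoromethyl group and the second terminal methylene, C8. Which bonds must change to reach `[CH2:3]=[C:7]([CH2:8][CH2:6][C:4](=[O:1])OC)C(F)(F)F`? C6-C8 forms and O1-C3 breaks. C4-O1 rises to a double bond, as does C3-C7, while C6-C4 drops to a single bond, and so does C7-C8. The reacting atoms form a ring of six atoms at the transition state, and its shape here is the boat.

What would you expect from the structures alone? The forecaster reasoned that the methoxy group on C4 should ease the step by feeding its lone pair into the carbonyl group as it forms. It thought that the trifluoromethyl group on C7 would take back a part of that benefit. The boat shape was expected to cost extra through eclipsing across the new carbon-carbon bond. For the reaction energy, the forecaster argued that a carbon-oxygen single bond and a carbon-carbon double bond would be traded for a carbon-carbon single bond and a strong carbonyl group. It reasoned that the ester should be the more stable arrangement, and that the shift of the alkene would count for nothing either way.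

Now you need an energy, and with it a convention: the level is ωB97M-V/def2-TZVP//B3LYP-D3(BJ)/def2-SVP in the gas phase and the energies are given in electronic energy, unless something else is named; a barrier is counted from the reactant at its lowest located minimum. For this saddle point the calculation finds a barrier in electronic energy above the reactant at its lowest located minimum at ωB97M-V/def2-TZVP//B3LYP-D3(BJ)/def2-SVP in the gas phase that comes to 26.4 kcal/mol. On the height of that climb, the blind forecast of 30.0 kcal/mol for the barrier in electronic energy above the reactant at its lowest located minimum at ωB97M-V/def2-TZVP//B3LYP-D3(BJ)/def2-SVP in the gas phase lies 3.6 kcal/mol over the calculated value. And what separates the two sides? The result is a -37.6 kcal/mol reaction energy in electronic energy between the separate, relaxed molecules of the two sides at ωB97M-V/def2-TZVP//B3LYP-D3(BJ)/def2-SVP in the gas phase. The blind forecast of -26.0 kcal/mol for the reaction energy in electronic energy between the separate, relaxed molecules of the two sides at ωB97M-V/def2-TZVP//B3LYP-D3(BJ)/def2-SVP in the gas phase lies 11.6 kcal/mol over the calculated value.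

From where else can you count? Starting at the other zero, the same saddle point has a barrier in electronic energy above the minimum at the reactant end of the path at ωB97M-V/def2-TZVP//B3LYP-D3(BJ)/def2-SVP in the gas phase that comes to 24.0 kcal/mol.

What do other levels give for the same structures? Set side by side, on the geometries optimised at B3LYP-D3(BJ)/def2-SVP, the saddle point's and those of the minima on both sides, the barrier in electronic energy above the reactant at its lowest located minimum in the gas phase comes to 21.2 kcal/mol at B3LYP-D3(BJ)/def2-SVP, 19.2 kcal/mol at B3LYP-D3(BJ)/6-31G(d), 22.9 kcal/mol at PBE0-D3(BJ)/def2-TZVP, 26.5 kcal/mol at ωB97X-D/def2-SVP and 26.4 kcal/mol at ωB97M-V/def2-TZVP. Next come the shifts against the geometry's own level. For the other basis set, in electronic energy in the gas phase, the change from B3LYP-D3(BJ)/def2-SVP to B3LYP-D3(BJ)/6-31G(d)//B3LYP-D3(BJ)/def2-SVP lowers the barrier, counted from the reactant at its lowest located minimum, by 2.0 kcal/mol. For the second functional, in electronic energy in the gas phase, the change from B3LYP-D3(BJ)/def2-SVP to PBE0-D3(BJ)/def2-TZVP//B3LYP-D3(BJ)/def2-SVP raises the barrier, counted from the reactant at its lowest located minimum, by 1.8 kcal/mol. And for the third, in electronic energy in the gas phase, the change from B3LYP-D3(BJ)/def2-SVP to ωB97X-D/def2-SVP//B3LYP-D3(BJ)/def2-SVP raises the barrier, counted from the reactant at its lowest located minimum, by 5.3 kcal/mol.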